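`O=S(C)(N1CC(N([C@@H]([CH2:1][C@@H:2]2[O:6][CH2:5][CH2:7][CH2:3][CH2:4]2)C(=O)Nc2ncc(Cl)s2)CC1)=O)=O`

Start with the rings. A piperazinone ring carries a methylsulfonyl group on one nitrogen, and its other nitrogen, the one beside the ring carbonyl, holds a stereogenic carbon. That carbon bears an amide whose nitrogen leads to a chlorothiazole ring, and it also bears the methylene C1, which runs to a tetrahydropyran ring at C2. Here is the whole molecule: `O=S(C)(N1CC(N([C@@H]([CH2:1][C@@H:2]2[O:6][CH2:5][CH2:7][CH2:3][CH2:4]2)C(=O)Nc2ncc(Cl)s2)CC1)=O)=O`

A neural network potential named OrbMol v2 produced both geometries and energies. Now you follow the ring C2-C4-C3-C7-C5-O6 atom by atom. C2 holds the side chain through C1 and sits beside O6, while C4, C3, C7 and C5 carry only hydrogens. What happens to this ring? No bond forms or breaks: this is a tetrahydropyran ring leaving its chair.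

The drawing leaves you some questions. Where does C1 stand on C2? In the chair, C1 on C2 is axial. Which of the two chairs lies lower? Whether this chair is the lower of the two was not computed. What shapes does the ring pass between? The ring begins as a chair and finishes as a twist-boat. How deep is the pucker at each point? The ring's puckering amplitude goes from 0.52 Å in the chair to 0.54 Å at the top and to 0.75 Å in the twist-boat. The potential imitates ωB97M-V/def2-TZVPD.

Now you turn from geometry to energy, and you fix the reference first. Counting starts at the starting minimum, with gas-phase electronic energy. The ring makes a climb of 9.0 kcal/mol to the saddle point. The path was followed from one starting conformer. And where does it finish? The end lies at -0.7 kcal/mol against the start, which counts as level. The other chair lies beyond this step and was not calculated.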